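How much does the barrier of this step depend on the level of theory?

Let us start with the drawing: `Fc1ccccc1[C:9]1=[CH:1][C@H:4]2O[C@@H:5]1[CH:7]=[CH:6]2>>Fc1ccccc1[C:9]#[CH:1].o1[cH:4][cH:6][cH:7][cH:5]1`. In the reactant, C9 carries the fluorophenyl group and is double-bonded to C1, which carries one hydrogen. C4 and C5 are the two bridgehead carbons, and the oxygen bridges them. C4 is bonded to C1 and C6, while C5 is bonded to C9 and C7. C6 and C7 share the second double bond of the bicycle. The oxygen, C4, C6, C7 and C5 make up a five-membered ring, which is the ring of the furan on the right of the arrow.

Two bonds must break, C4-C1 and C5-C9. In the same step, C9-C1 becomes the triple bond of the alkyne, C4-C6 and C7-C5 gain double-bond character, and C6-C7 drops to a single bond. As drawn, from left to right, this step is a retro-Diels-Alder loss of an alkyne from a 7-oxanorbornadiene to a furan.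

How high is the saddle point of this step, then, and what does the reaction energy come to? How far does each number move from one level to the next?

The saddle point and the minima on both sides were optimised at B3LYP-D3(BJ)/def2-SVP, and every other level below is a single point on those geometries. Barriers are counted from the reactant at its lowest located minimum; unless something else is named they are given in electronic energy, in the gas phase, at B3LYP-D3(BJ)/def2-SVP.

The calculation gives a barrier of 35.3 kcal/mol in electronic energy above the reactant at its lowest located minimum at B3LYP-D3(BJ)/def2-SVP in the gas phase. Beside it stands a reaction energy in electronic energy between the separate, relaxed molecules of the two sides at B3LYP-D3(BJ)/def2-SVP in the gas phase that comes to 13.5 kcal/mol. Take the dispersion term on its own: at B3LYP-D3(BJ)/def2-SVP, in electronic energy, the D3(BJ) dispersion term moves the barrier, counted from the reactant at its lowest located minimum, by 0.2 kcal/mol, which counts as about the same.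

Keeping the basis set and leaving out that term brings a barrier of 35.1 kcal/mol in electronic energy above the reactant at its lowest located minimum at B3LYP/def2-SVP//B3LYP-D3(BJ)/def2-SVP in the gas phase. Beside it stands a reaction energy in electronic energy between the separate, relaxed molecules of the two sides at B3LYP/def2-SVP//B3LYP-D3(BJ)/def2-SVP in the gas phase that comes to 6.0 kcal/mol. Changing the basis set brings a barrier of 36.4 kcal/mol in electronic energy above the reactant at its lowest located minimum at B3LYP/6-31G(d)//B3LYP-D3(BJ)/def2-SVP in the gas phase. With it comes a reaction energy in electronic energy between the separate, relaxed molecules of the two sides at B3LYP/6-31G(d)//B3LYP-D3(BJ)/def2-SVP in the gas phase that comes to 8.8 kcal/mol.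

Now a second functional, on that same basis set. Here we have a barrier of 40.0 kcal/mol in electronic energy above the reactant at its lowest located minimum at M06-2X/6-31G(d)//B3LYP-D3(BJ)/def2-SVP in the gas phase, and next to it a reaction energy in electronic energy between the separate, relaxed molecules of the two sides at M06-2X/6-31G(d)//B3LYP-D3(BJ)/def2-SVP in the gas phase that comes to 16.6 kcal/mol. Set against the geometry's own level, going from B3LYP-D3(BJ)/def2-SVP to M06-2X/6-31G(d)//B3LYP-D3(BJ)/def2-SVP, in electronic energy in the gas phase, raises the barrier, counted from the reactant at its lowest located minimum, by 4.6 kcal/mol.

The same functional on a third basis set has a barrier of 37.6 kcal/mol in electronic energy above the reactant at its lowest located minimum at M06-2X/def2-TZVP//B3LYP-D3(BJ)/def2-SVP in the gas phase. Its companion is a reaction energy in electronic energy between the separate, relaxed molecules of the two sides at M06-2X/def2-TZVP//B3LYP-D3(BJ)/def2-SVP in the gas phase that comes to 10.6 kcal/mol. For this pair, going from B3LYP-D3(BJ)/def2-SVP to M06-2X/def2-TZVP//B3LYP-D3(BJ)/def2-SVP, in electronic energy in the gas phase, raises the barrier, counted from the reactant at its lowest located minimum, by 2.3 kcal/mol.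

One functional remains, on that third basis set. It has a barrier of 41.3 kcal/mol in electronic energy above the reactant at its lowest located minimum at ωB97X-D/def2-TZVP//B3LYP-D3(BJ)/def2-SVP in the gas phase, and with it a reaction energy in electronic energy between the separate, relaxed molecules of the two sides at ωB97X-D/def2-TZVP//B3LYP-D3(BJ)/def2-SVP in the gas phase that comes to 13.1 kcal/mol. The last comparison reads the same way: going from B3LYP-D3(BJ)/def2-SVP to ωB97X-D/def2-TZVP//B3LYP-D3(BJ)/def2-SVP, in electronic energy in the gas phase, raises the barrier, counted from the reactant at its lowest located minimum, by 5.9 kcal/mol.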